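Two bonds have to be made and one broken in `CC(C)(c1cc(F)cc(F)c1)[C:2]#[CH:1].C[S:5][OH:9]>>CC(C)(c1cc(F)cc(F)c1)/[CH:2]=[CH:1]/[S@@:5](C)=[O:9]`: C2-H9 and C1-S5 form, and O9-H9 breaks. H9 leaves O9 and ends on C2, the alkyne carbon that carries the quaternary carbon, and S5 attaches to the terminal carbon C1. C2-C1, drawn triple on the left, is drawn double on the right, S5-O9 goes from single to double, and O9 stays on S5, which keeps its methyl group. As drawn, from left to right, this step is a syn addition of a sulfenic acid to an alkyne over five centres, giving the vinyl sulfoxide. How high is the saddle point of this step? Is that height one number, or does it move with the kind of energy, and in which direction does each term push it? Read every energy as electronic energy at ωB97M-V/def2-TZVP on geometries from B3LYP-D3(BJ)/def2-SVP in the gas phase unless the sentence names something else, and every barrier as measured from the separated molecules. The starting figure for the saddle point is a 14.7 kcal/mol barrier above the separated molecules, in electronic energy at ωB97M-V/def2-TZVP//B3LYP-D3(BJ)/def2-SVP in the gas phase. With zero-point energy included, the same saddle point has a 13.4 kcal/mol barrier above the separated molecules, in electronic energy with zero-point energy at ωB97M-V/def2-TZVP//B3LYP-D3(BJ)/def2-SVP in the gas phase. Thermal terms enter with enthalpy, and the next figure is a 12.8 kcal/mol barrier above the separated molecules, in enthalpy at ωB97M-V/def2-TZVP//B3LYP-D3(BJ)/def2-SVP in the gas phase. Free energy is the next kind, and for the same structures the calculation finds a 25.4 kcal/mol barrier above the separated molecules, in free energy (harmonic, 1 atm) at ωB97M-V/def2-TZVP//B3LYP-D3(BJ)/def2-SVP in the gas phase. Going from electronic energy to free energy (harmonic, 1 atm) at B3LYP-D3(BJ)/def2-SVP in the gas phase raises the barrier, counted from the separated molecules, by 10.7 kcal/mol. The low modes are the next term to vary. The treatment of low modes after Grimme gives each vibration an entropy between that of a harmonic oscillator and that of a free rotor, closer to the rotor the softer the vibration, and it keeps zero-point energy and enthalpy harmonic. Under this treatment the saddle point shows a 26.6 kcal/mol barrier above the separated molecules, in free energy (low modes after Grimme, 1 atm) at ωB97M-V/def2-TZVP//B3LYP-D3(BJ)/def2-SVP in the gas phase. The last term is the standard state. With harmonic modes, the free energy at the other standard state gives a 23.5 kcal/mol barrier above the separated molecules, in free energy (harmonic, 1 M) at ωB97M-V/def2-TZVP//B3LYP-D3(BJ)/def2-SVP in the gas phase. With the low modes after Grimme, the corresponding figure is a 24.7 kcal/mol barrier above the separated molecules, in free energy (low modes after Grimme, 1 M) at ωB97M-V/def2-TZVP//B3LYP-D3(BJ)/def2-SVP in the gas phase. Where does the step lead once the saddle point is passed? The step has a -24.7 kcal/mol reaction energy between the minima at the two ends of the path, in electronic energy at ωB97M-V/def2-TZVP//B3LYP-D3(BJ)/def2-SVP in the gas phase. The path also shows a -16.3 kcal/mol reaction energy between the minima at the two ends of the path, in electronic energy at B3LYP-D3(BJ)/def2-SVP in the gas phase.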